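What bonds have to change in `[CH2:5]=[O+:1][O-:3].CO[C:7]1=[CH:6]CCC1=O>>CO[C@:7]12C(=O)CC[C@H:6]1[O:3][O:1][CH2:5]2`, and where on the path between its ends does the saddle point lie?

Start with the bonds to be made: C5-C7 forms and O3-C6 forms. Two drawn double bonds change as well: C5-O1 drops to a single bond, and C7-C6 drops to a single bond. The step drawn here, read from left to right, is a 1,3-dipolar cycloaddition of a carbonyl oxide to an alkene.

Take the partners one at a time. The carbonyl oxide `[CH2:5]=[O+:1][O-:3]` is a chain of three atoms. C5 is its methylene end, carrying two hydrogens and double-bonded to O1. O1 is the central atom and bears the formal positive charge. O3 is the terminal oxygen, bears the formal negative charge, and is joined to O1 alone. The two ends of this chain, C5 and O3, are the atoms that take up new partners; O1 takes on none.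

The alkene `CO[C:7]1=[CH:6]CCC1=O` is a ring of five carbons with its double bond between C7 and C6. The two alkene carbons differ as drawn. C7 carries a methoxy group, attached through its oxygen, and is joined directly to the ketone carbon of the ring. C6 carries one hydrogen and is joined to a ring methylene group. A second methylene group then leads round to the ketone carbon and closes the ring.

Now the pairing. The methylene end C5 goes onto C7, the carbon with the methoxy group, and the terminal oxygen O3 goes onto C6, the carbon with the hydrogen. In the product `CO[C@@:7]12[CH2:5][O:1][O:3][C@@H:6]1CCC2=O`, C7 is bonded to the methoxy oxygen, the ketone carbon, C5 and C6. C6 is bonded to its hydrogen, the ring methylene group, C7 and O3. The chain of C5, O1 and O3 stays connected, its two oxygens still bonded to each other, and its ends close onto C7 and C6. So a new ring of five atoms appears: C7, C5, O1, O3 and C6. It shares its link between C7 and C6 with the carbon ring, which keeps its ketone group. The formal charges on O1 and O3 are gone in the product. The transition state on this path has the exo shape.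

At B3LYP-D3(BJ)/def2-SVP in the gas phase: electronic energies, counted from the complex of the two partners; a bond's progress is the share made of its change in Wiberg bond order between the path's two ends. 3.8 kcal/mol is the barrier, -46.3 kcal/mol the reaction energy. The saddle point has C5-C7 at 2.33 Å (bond order 0.24) and O3-C6 at 2.25 Å (bond order 0.26).

At the saddle point the two forming bonds have come 24% of their way on the mean; its class, 97 steps computed alike, has a median of 21%, with eight of ten from 17% to 27%: this step lies inside that span. Of these steps the half with a reaction energy of -52.6 kcal/mol or under has its saddle points at a median of 20%, the other half at 25%: in this class the bonds have come less far at the saddle points of the more downhill steps; this step is of the less downhill half. Beside two other classes computed alike, from the most downhill on, each with its median reaction energy and the median of how far the bonds have come at its saddle points: this step's class, 97 steps: -52.6 kcal/mol, 21%; a 1,3-dipolar cycloaddition of a diazo compound to a thiocarbonyl group, 56 steps: -22.0 kcal/mol, 32%; a loss of dinitrogen from a 2,5-disubstituted tetrazole to a nitrile imine, 278 steps: +19.6 kcal/mol, 68%. In this step's class the bonds have come within 6 points of the class's median in eight of ten or more of the steps: so much to allow for on a next step of the class; less far the more downhill that next step is.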